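Student: How does the step `[H]/[N:7]=[C:4](\N)[CH:1](/C=C\N)[NH2:6]>>[NH2+]=[C-:4][NH2:7].[H]/[N:6]=[CH:1]/C=C\N` run, and where along the way do the bonds change?

Tutor: Start with what is drawn in `[H]/[N:7]=[C:4](\N)[CH:1](/C=C\N)[NH2:6]`. C1 is a tetrahedral carbon with four neighbours: a hydrogen, the amino nitrogen N6, the amidine carbon C4 and a chain of two doubly bonded carbons that ends in an amino group. C4 carries an amino group of its own and is doubly bonded to N7, which bears one hydrogen. H6 is one of the two hydrogens on N6.

On the product side there are two molecules, `[NH2+]=[C-:4][NH2:7]` and `[H]/[N:6]=[CH:1]/C=C\N`. Comparing the two sides tells which bonds must change. C1-C4 breaks, and that splits the molecule. N6-H6 breaks and N7-H6 forms, so H6 moves from one nitrogen to the other. C1-N6 rises to a double bond, C4-N7 drops to a single bond, and, as the product is drawn, the bond from C4 to its unnumbered nitrogen rises to a double bond. The atoms C1, C4, N7, H6 and N6 make up the ring of five atoms at the transition state.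

A forecaster who saw only these structures reasoned as follows. It reasoned that cutting a carbon-carbon bond to set free a carbene should cost a great deal of energy, so the transition state was expected to lie late. The forecaster thought that the stretch of C1-C4 would give C4 its electron pair and would thereby make N7 basic enough to take H6. The cleavage was therefore expected to come before the loss of H6 from N6. The forecaster argued that both events would be coupled through the one ring, so it expected a single stage with no hidden intermediate. In the forecaster's view the conjugation of the imine product and the two amino groups on the carbene should ease the barrier.

Now follow the path itself. Two conventions are needed: by bond order is meant the Wiberg bond order in the IAO basis, by charge the IAO charge; and unless something else is named, an energy here is an electronic energy at B3LYP-D3(BJ)/def2-SVP in the gas phase, and a barrier is counted from the minimum at the reactant end of the path.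

Look at the top of the profile, and there at where H6 stands between its two nitrogens and at the distance between C1 and C4: at 47% of the stretch of the path in which the bonds change the electronic energy at B3LYP-D3(BJ)/def2-SVP in the gas phase is 42.5 kcal/mol above the minimum at the reactant end of the path, with N7-H6 at 1.09 Å (bond order 0.69), C1-C4 at 2.00 Å (0.48), N6-H6 at 1.67 Å (0.20). For the two bonds to H6 the calculation finds that along the path N6-H6 and N7-H6 change together.

Next, go on toward the product end and watch the same three bonds again. In the computed path, at 75% of the stretch of the path in which the bonds change the electronic energy at B3LYP-D3(BJ)/def2-SVP in the gas phase is 39.7 kcal/mol above the minimum at the reactant end of the path, with N7-H6 at 1.05 Å (bond order 0.80), C1-C4 at 2.28 Å (0.23), N6-H6 at 1.89 Å (0.10).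

How high is the top? The path has a barrier in electronic energy above the minimum at the reactant end of the path at B3LYP-D3(BJ)/def2-SVP in the gas phase that comes to 42.5 kcal/mol. On the same geometries the second method yields a barrier in electronic energy above the minimum at the reactant end of the path at ωB97M-V/def2-TZVP//B3LYP-D3(BJ)/def2-SVP in the gas phase that comes to 47.3 kcal/mol.

What became of the forecast can now be said point by point. On the height, the blind forecast of 39.0 kcal/mol for the barrier in electronic energy above the minimum at the reactant end of the path at B3LYP-D3(BJ)/def2-SVP in the gas phase lies 3.5 kcal/mol under the calculated value. The blind forecast that the transition state would be late holds: judged by how far the bond changes have come, the transition state is late. As to the number of stages: the forecast that the path would run in one stage holds: along the path the bonds change in one stage. Turning to the sequence, the forecast that C1-C4 would change before N6-H6 along the path has the numbers leaning against it: they put N6-H6 ahead, though not by enough on every measure for a firm call.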